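Look at `C#C[C:9]#[C:8][C@H:12]1CO1>>[CH+]=C=[C-:9]/[CH:8]=[C:12]1/CO1` and then at `C[O:6][CH2:2][CH:7](N)[N:4](C)N>>C[O:6][CH:7](N)[CH2:2][N:4](C)N`; call them the first reaction and the second reaction, in that order. Take a moment over the drawings, and then we go through them one at a time.

Start with the first reaction. What goes in? One molecule, `C#C[C:9]#[C:8][C@H:12]1CO1`. One end of it is an epoxide, a ring of three atoms: one oxygen and two carbons. The other end is a chain of four carbons with two triple bonds in a row, closed by a terminal alkyne hydrogen. Where do the two parts meet? At C12, the ring carbon that carries H12 and is drawn as a stereocentre. Its neighbour in the chain is C8, and C8 is triply bonded to C9. Now, what moves? H12 does. C12-H12 breaks and C8-H12 forms: the hydrogen steps from one carbon to the carbon next door. Around that shift the chain is redrawn: C8-C12 rises to a double bond, and C9-C8 drops to a single bond. What stands at the end? You get `[CH+]=C=[C-:9]/[CH:8]=[C:12]1/CO1`. The epoxide ring is still there, now with a double bond leading out of it at C12; the stereocentre is gone, and C8 carries a hydrogen. The rest of the chain is drawn as cumulated double bonds, with a formal negative charge on C9 and a formal positive charge on the terminal carbon. At the transition state three of the four named atoms form a ring, and a bond that changes lies outside it. How high is the climb? You need the convention, and then the numbers.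

The level is ωB97M-V/def2-TZVP on geometries from B3LYP-D3(BJ)/def2-SVP in the gas phase throughout; each barrier is counted from the minimum at the reactant end of the path. Zero-point and thermal terms come from the frequencies at B3LYP-D3(BJ)/def2-SVP, at 298.15 K. From electronic energy to free energy, the first reaction's barrier in kcal/mol reads 79.5, 75.1 (zero-point energy added), 75.3 (enthalpy), 74.9 (free energy, harmonic, 1 atm), 75.0 (free energy, low modes after Grimme, 1 M).

Now turn to the second reaction. What goes in here? The molecule is `C[O:6][CH2:2][CH:7](N)[N:4](C)N`, an open chain drawn with single bonds throughout. A methoxy group, whose oxygen is O6, is bonded to the methylene carbon C2. C2 is joined to C7, and C7 bears a hydrogen, an amino group and N4. N4 in turn carries a methyl group and an amino group of its own, which gives a hydrazine unit. What changes? The two heteroatoms trade carbons. C2-O6 breaks and C7-O6 forms; C7-N4 breaks and C2-N4 forms. Count them: two bonds form and two break, and the two carbons stay joined throughout. At the transition state the reacting atoms form a ring of four atoms. What is there at the end? You get `C[O:6][CH:7](N)[CH2:2][N:4](C)N`. C7 now holds the methoxy oxygen beside its amino group, and the methylene carbon C2 holds the hydrazine nitrogen. The drawing carries no formal charge on either side of the arrow.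

From electronic energy to free energy, the second reaction's barrier in kcal/mol reads 81.3, 76.6 (zero-point energy added), 77.4 (enthalpy), 75.3 (free energy, harmonic, 1 atm), 75.7 (free energy, low modes after Grimme, 1 M). Moving the standard state from 1 atm to 1 M leaves both free-energy barriers as they are: in each reaction one species goes in and one saddle point comes out.

Put the two drawings next to each other. Where are they alike? Each reactant has one oxygen bound to two carbons, and in each the changing bonds gather around a pair of neighbouring carbons. Where do they part? The first reaction has a ring and two triple bonds and holds no nitrogen; the second reaction has three nitrogens, no ring and no multiple bond. The first reaction ends in a structure drawn with formal charges, the second reaction in one drawn with none. Those are several differences at once, and you keep all of them in view. One point to carry over to the energies: one or more of the bonds that form or break in the first reaction end at a hydrogen atom, in the second reaction none does; both start from one molecule and end as one. What does adding zero-point energy do to each barrier? In the calculation, zero-point energy shifts the first reaction's barrier by -4.4 kcal/mol and the second's by -4.7 kcal/mol: the two steps are about the same. Which of the steps along each walk moves the barrier most? In both reactions the step that moves the barrier most is zero-point energy: -4.4 kcal/mol in the first, -4.7 kcal/mol in the second. How do these two steps stand among other computed reactions of their own kind? Here is the yardstick for the family with a hydrogen: -4.4 kcal/mol is the first reaction's zero-point step; the 2,905 computed reactions from one molecule with a hydrogen among the atoms whose bonds form or break have a median of -3.7 kcal/mol, with the first tenth at -5.5 kcal/mol and the last at -2.6 kcal/mol: it lies between the two tenths. For the other family, among the 4,114 computed reactions from one molecule with no hydrogen among the atoms whose bonds form or break the zero-point step has a median of -1.8 kcal/mol and its first and last tenth at -3.3 kcal/mol and -0.8 kcal/mol: the second reaction's, -4.7 kcal/mol, lies below the first. How does the gap between the two barriers look at the two ends of the walk? In electronic energy the second reaction's barrier is the higher by 1.8 kcal/mol, in free energy (low modes after Grimme, 1 M) by 0.7 kcal/mol: the gap has shrunk by 1.1 kcal/mol. And how does this pair stand among pairs like it? As computed, this pair's two zero-point steps are about the same; in 82 of 100 pairs of this kind the zero-point step is the lower where a hydrogen is among the atoms whose bonds form or break.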